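I begin with what is drawn. One molecule is `CC(=O)/[CH:4]=[N+:2](/C)[O-:9]`. C4 carries an acetyl group and a hydrogen. N2 carries a methyl group and a formal positive charge. O9 is bonded to N2 and has a formal negative charge. The other molecule is `CC(=O)OC[C:8]#[C:6]C`. C8 carries the acetoxymethyl group, and C6 carries a plain methyl group. C6 and C8 share the triple bond.

Now I can see the job. C4 and O9 are the two ends that must reach the alkyne. C6 and C8 are the two carbons they can reach. That leaves two ways to pair them, and I take them in turn.

Path 1 is `CC(=O)/[CH:4]=[N+:2](/C)[O-:9].CC(=O)OC[C:8]#[C:6]C>>CC(=O)OC[C:8]1=[C:6](C)[C@H:4](C(C)=O)[N:2](C)[O:9]1`. Here C4-C6 forms and O9-C8 forms. The acetoxymethyl group ends up on C8, next to O9. Path 2 is `CC(=O)/[CH:4]=[N+:2](/C)[O-:9].CC(=O)OC[C:8]#[C:6]C>>CC(=O)OC[C:8]1=[C:6](C)[O:9][N:2](C)[C@H:4]1C(C)=O`. Here C4-C8 forms and O9-C6 forms. The acetoxymethyl group ends up on C8 again, but next to C4, and the methyl group on C6 sits next to O9. Each drawn product has a ring of five atoms. In both paths C4-N2 drops to a single bond and C6-C8 drops to a double bond.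

Which pairing comes first to mind? The forecaster reasoned that the acetyl group would make C4 the electrophilic end and O9 the nucleophilic end. It reasoned that the ester oxygen would draw electron density from C8, and that C6 would stay relatively electron-rich, but this premise is probably mistaken, as an acetoxymethyl group tends to leave the far carbon, C6, the more electron-poor of the two. From that premise, the forecaster reasoned that O9 should bond to C8 and C4 to C6. It thought that path 2 would push the acetoxymethyl group towards the acetyl group on C4, and that this would count against that path. The forecaster judged that the alkyne would be weakly polarized, and that the two paths would lie close. The forecaster expected that path 1 would have the lower barrier, by a small margin.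

What follows is electronic energy at ωB97M-V/def2-TZVP on geometries from B3LYP-D3(BJ)/def2-SVP in the gas phase, with each barrier counted from the separated molecules, wherever nothing else is named. The blind forecast that path 1 would have the lower barrier does not hold: the barrier in electronic energy above the separated molecules at ωB97M-V/def2-TZVP//B3LYP-D3(BJ)/def2-SVP in the gas phase on path 1, 10.7 kcal/mol, is higher than that on path 2, 9.3 kcal/mol. As for the size of the gap, the blind forecast of 1.5 kcal/mol for the gap by which path 1 would lie below the other, both barriers taken in electronic energy above the separated molecules at ωB97M-V/def2-TZVP//B3LYP-D3(BJ)/def2-SVP in the gas phase, came out 2.9 kcal/mol too large.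

Now I go to the saddle points. By bond order is meant the Wiberg bond order in the IAO basis, by charge the IAO charge, at B3LYP-D3(BJ)/def2-SVP. On each path the reacting atoms form a ring of five atoms at the transition state, and the acetyl group on C4 is s-trans. The transition state is early in both paths.

I can settle the comparison of the two paths now. Path 2 is favoured over path 1, of the paths computed. In the calculation, the barrier in electronic energy above the separated molecules at ωB97M-V/def2-TZVP//B3LYP-D3(BJ)/def2-SVP in the gas phase of path 2 lies 1.4 kcal/mol below that of path 1.

What sets the two transition states apart? I start with what they share. The two paths are about the same in the mean share of their change in bond order that the two forming bonds have made, the charge on C4, the charge on O9 and the synchronicity, all at the transition state. I take path 1 alone for a moment. At the transition state of path 1, C4-C6 and O9-C8 are about equally far along.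

Next I look at the two alkyne carbons. In path 1, C6 meets C4 and C8 meets O9. Path 1 shows -0.06 e on C6 at the transition state of path 1 and -0.02 e on C8. Path 2 pairs them the other way round, and it shows -0.12 e on C8 at the transition state of path 2 and 0.04 e on C6.

Where do the two rings end up? The reaction energy in electronic energy between the separate, relaxed molecules of the two sides at ωB97M-V/def2-TZVP//B3LYP-D3(BJ)/def2-SVP in the gas phase on path 1, -51.2 kcal/mol, is higher than that on path 2, -55.1 kcal/mol.

One check remains, on the level that gave the geometries. The barrier in electronic energy above the separated molecules at B3LYP-D3(BJ)/def2-SVP in the gas phase on path 2, 4.7 kcal/mol, is lower than that on path 1, 6.0 kcal/mol.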